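What does this bicyclic lactone do when it loses carbon dioxide, and how firmly can I pin down its barrier?

The groups around the reacting atoms can be read straight off the drawing: `CC[C@]1(C(=O)OC)C[C@H:9]2[CH:5]=[CH:7][C@@H:4]1[C:8](=O)[O:2]2>>O=[C:8]=[O:2].CC[C@]1(C(=O)OC)C[CH:9]=[CH:5][CH:7]=[CH:4]1`.

The step drawn here, read from left to right, is a retro-Diels-Alder loss of carbon dioxide from the bicyclic adduct of a 2-pyrone and an alkene.

C4 is a bridgehead carbon with one hydrogen, bonded to C7 of the alkene, to the lactone carbonyl carbon C8 and to a quaternary ring carbon that carries an ethyl group and a methyl ester group. C9, the other bridgehead, also has one hydrogen and is bonded to C5 of the alkene, to the lactone oxygen O2 and to a ring methylene group, the neighbour of that quaternary carbon.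

C4-C8 breaks and C9-O2 breaks. The lactone bridge leaves as carbon dioxide, and O2-C8 rises to a double bond. In the six-membered carbocycle that remains, C4-C7 rises to a double bond, C5-C9 rises to a double bond and C7-C5 drops to a single bond. C4, C7, C5 and C9 now make up a conjugated diene, with one hydrogen on each of the four.

Electronic energies in the gas phase, barriers from the reactant at its lowest located minimum; both levels on geometries from B3LYP-D3(BJ)/def2-SVP. From B3LYP-D3(BJ)/def2-SVP to B3LYP-D3(BJ)/def2-TZVP this step's barrier goes from 31.2 kcal/mol to 28.6 kcal/mol: by -2.6 kcal/mol. Of its class 244 steps are computed alike: for them that move has a median of -2.4 kcal/mol, and eight of ten lie between -3.0 kcal/mol and -1.9 kcal/mol: this step lies inside that span. The barrier at B3LYP-D3(BJ)/def2-TZVP of a next step computed alike is estimated by its barrier at B3LYP-D3(BJ)/def2-SVP with the class's median added, give or take 0.6 kcal/mol: eight of ten or more of the counted steps lay inside. This step's own barriers, 31.2 kcal/mol at B3LYP-D3(BJ)/def2-SVP and 28.6 kcal/mol at B3LYP-D3(BJ)/def2-TZVP, differ by 2.6 kcal/mol; the sum with the median, 28.8 kcal/mol, is 0.2 kcal/mol off, within the allowance. This step is one of the 244 steps counted. On the same geometries the more reliable ωB97M-V/def2-TZVP gives this step a barrier of 38.1 kcal/mol.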